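`C=[C:1]([N:6]=[C:7]=C(C)C)[CH3:3]`

The methyl carbon C3 sits on C1, which also bears a methylene end and is bound to N6. N6 is double bonded to C7, and C7 is double bonded in turn to a carbon that bears two methyl groups. The reaction as drawn is `C=[C:1]([N:6]=[C:7]=C(C)C)[CH3:3]>>C=[C:1]=[N:6][C:7](=C(C)C)[CH3:3]`.

What has to move? C3 leaves C1 and ends up on C7. The C3-C7 bond forms and the C3-C1 bond breaks, while C1-N6 rises to a double bond and N6-C7 drops to a single bond. The reacting atoms C1, N6, C7 and C3 form a ring of four atoms at the transition state.

How would such a shift run? The forecaster reasoned that a saturated methyl would have no lone pair or pi system to assist it. The forecaster pictured the group travelling as a loosely bound fragment over the nitrogen. The forecaster judged that polar help from the heteroatom and the cumulene should reduce the barrier somewhat. It reasoned that both ends were ketenimines of similar substitution, so the transition state should be central. It reasoned that the methyl would have to lean toward C7 before bonding. It expected the weakening of C3-C1 to come ahead of any appreciable build-up of C3-C7. It also expected a single concerted stage through one transition state with no intermediate.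

Now the path itself. What follows is electronic energy at B3LYP-D3(BJ)/def2-SVP in the gas phase wherever nothing else is named, with each barrier counted from the minimum at the reactant end of the path. By bond order is meant the Wiberg bond order in the IAO basis, by charge the IAO charge.

The bonds to watch on the way up are C3-C7 and C3-C1. 25% into the stretch of the path in which the bonds change, the electronic energy at B3LYP-D3(BJ)/def2-SVP in the gas phase stands at 79.2 kcal/mol above the minimum at the reactant end of the path; C3-C7 is 2.16 Å long (bond order 0.15), C3-C1 is 1.84 Å long (0.81).

Where does the transition state lie? The transition state lies at 49% of the stretch of the path in which the bonds change. The blind forecast that the transition state would be central holds: judged by how far the bond changes have come at the transition state, 50% on average (under 40% early, over 60% late), the transition state is central; the per cent of the stretch says where it lies on the way, which is another measure.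

How high is that crest? The calculation arrives at a 94.0 kcal/mol barrier in electronic energy above the minimum at the reactant end of the path at ωB97M-V/def2-TZVP//B3LYP-D3(BJ)/def2-SVP in the gas phase. Beside it stands a 93.3 kcal/mol barrier in electronic energy above the minimum at the reactant end of the path at B3LYP-D3(BJ)/def2-SVP in the gas phase. The blind forecast of 40.0 kcal/mol for the barrier in electronic energy above the minimum at the reactant end of the path at B3LYP-D3(BJ)/def2-SVP in the gas phase lies 53.3 kcal/mol under the calculated value.

Do the two bonds change together or one after the other? C3-C1 reaches half of its change at 46% of the stretch of the path in which the bonds change, and C3-C7 reaches half of its change at 52% of that stretch. The blind forecast that C3-C1 would change before C3-C7 along the path has the numbers leaning for it: they put C3-C1 ahead, though not by enough on every measure for a firm call.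

For the shape of the path as a whole, the forecast that the path would run in one stage holds: the path runs in one stage.

The same two bonds, C3-C7 and C3-C1, come back into view on the other side of the crest. 73% into the stretch of the path in which the bonds change, the electronic energy at B3LYP-D3(BJ)/def2-SVP in the gas phase stands at 79.3 kcal/mol above the minimum at the reactant end of the path; C3-C7 is 1.89 Å long (bond order 0.81), C3-C1 is 2.13 Å long (0.15). At 73% of that stretch the path is not yet at its end: the energy there lies 82.3 kcal/mol above the minimum at the product end of the path. The calculation gives a -3.0 kcal/mol reaction energy in electronic energy between the minima at the two ends of the path at B3LYP-D3(BJ)/def2-SVP in the gas phase.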